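Bonds to make, bonds to break: I read them off `CC[C:2]#[N+:1][O-:4].C[C:6]#[CH:5]>>CC[c:2]1[n:1][o:4][c:6](C)[cH:5]1`. C2-C5 forms. O4-C6 forms. Neither is there on the left, and the drawing marks no bond as broken. C2 carries the ethyl group and is joined to N1, which holds O4. C6 carries the methyl group and C5 its hydrogen, and these two carbons share a triple bond on the left. C2-N1 is a triple bond on the left as well. On the right, `CC[c:2]1[cH:5][c:6](C)[o:4][n:1]1` has a ring of five atoms: C2, N1, O4, C6 and C5. The step drawn here, read from left to right, is a 1,3-dipolar cycloaddition of a nitrile oxide to an alkyne.

So what do I have to settle? How high is the saddle point between these two ends? Which point do I count from? Does the number stay put when the method changes and the structures are held? I take these one at a time.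

Energies are given in electronic energy at ωB97M-V/def2-TZVP//B3LYP-D3(BJ)/def2-SVP in the gas phase and a barrier is counted from the separated molecules, unless something else is named. For the height itself, the calculation finds a barrier of 14.8 kcal/mol above the separated molecules, in electronic energy at ωB97M-V/def2-TZVP//B3LYP-D3(BJ)/def2-SVP in the gas phase.

Now the starting point. The two separated molecules are one zero. The two partners can also sit together, and that is a second zero. With that zero in place I write down a barrier of 19.3 kcal/mol above the complex of the two partners, in electronic energy at ωB97M-V/def2-TZVP//B3LYP-D3(BJ)/def2-SVP in the gas phase. I want the distance between the two zeros at the geometry's own level. Counted from the complex of the two partners the barrier in electronic energy at B3LYP-D3(BJ)/def2-SVP in the gas phase is 6.0 kcal/mol higher than counted from the separated molecules. One caution: in a basis of this size each partner borrows the other's basis functions once the two are close, which lowers the complex and the transition state by a few kcal/mol against the separated molecules (basis-set superposition).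

Next comes the method. I leave every structure where it is and ask only for new energies. With the saddle point and the minima on both sides kept as optimised at B3LYP-D3(BJ)/def2-SVP, the barrier in electronic energy above the separated molecules in the gas phase comes to 10.7 kcal/mol at B3LYP-D3(BJ)/def2-SVP, 17.5 kcal/mol at M06-2X/def2-TZVP, 12.6 kcal/mol at PBE0-D3(BJ)/def2-TZVP, 15.6 kcal/mol at ωB97X-D/6-311+G(d,p) and 14.8 kcal/mol at ωB97M-V/def2-TZVP. Now I set three of these against the starting level, one by one. In electronic energy in the gas phase, the change from B3LYP-D3(BJ)/def2-SVP to M06-2X/def2-TZVP//B3LYP-D3(BJ)/def2-SVP raises the barrier, counted from the separated molecules, by 6.8 kcal/mol. Next, in electronic energy in the gas phase, the change from B3LYP-D3(BJ)/def2-SVP to PBE0-D3(BJ)/def2-TZVP//B3LYP-D3(BJ)/def2-SVP raises the barrier, counted from the separated molecules, by 1.9 kcal/mol. Last, in electronic energy in the gas phase, the change from B3LYP-D3(BJ)/def2-SVP to ωB97X-D/6-311+G(d,p)//B3LYP-D3(BJ)/def2-SVP raises the barrier, counted from the separated molecules, by 4.9 kcal/mol.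

That leaves where the step leads. I go to the far end of the path, the ring on the right. I note a -75.6 kcal/mol reaction energy between the minima at the two ends of the path, in electronic energy at B3LYP-D3(BJ)/def2-SVP in the gas phase. I land on a -80.3 kcal/mol reaction energy between the minima at the two ends of the path, in electronic energy at ωB97M-V/def2-TZVP//B3LYP-D3(BJ)/def2-SVP in the gas phase.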